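`c1ccc(-[n:9]2[n:1][n:6][c:4](-c3ccoc3)[n:8]2)cc1`

Take the drawing first, before any energy. A phenyl group sits on N9 and a furyl group sits on C4, and N8 lies between those two atoms. The tetrazole ring has five members. You are looking at `c1ccc(-[n:9]2[n:1][n:6][c:4](-c3ccoc3)[n:8]2)cc1>>c1ccc([N-:9][N+:8]#[C:4]c2ccoc2)cc1.[N:1]#[N:6]`. As drawn, from left to right, this step is a loss of dinitrogen from a 2,5-disubstituted tetrazole to a nitrile imine.

Which bonds have to go? Two ring bonds break, C4-N6 and N9-N1. N1 and N6 leave as dinitrogen, and C4-N8 is drawn as a triple bond on the right.

What would you expect from the structures alone? The forecaster reasoned that the cost would lie in giving up the stabilised ring and in building a high-energy dipole. It reasoned that the phenyl group should spread the negative charge of that dipole. It expected the furyl group to conjugate with the forming triple bond and so to lower the barrier somewhat. It still expected a barrier that would call for strong heating. For the far end of the step, the forecaster thought the triple bond of dinitrogen would repay much of what the ring gives up. It expected the reactive nitrile imine to leave the step uphill all the same.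

So how high is the climb? Energies are given in electronic energy at ωB97M-V/def2-TZVP//B3LYP-D3(BJ)/def2-SVP in the gas phase, unless something else is named, and a barrier is counted from the reactant at its lowest located minimum. On the geometries optimised at B3LYP-D3(BJ)/def2-SVP, the saddle point's and those of the minima on both sides, the barrier in electronic energy above the reactant at its lowest located minimum in the gas phase comes to 39.0 kcal/mol at B3LYP-D3(BJ)/def2-SVP, 38.3 kcal/mol at B3LYP-D3(BJ)/6-31G(d), 45.9 kcal/mol at M06-2X/def2-TZVP and 47.4 kcal/mol at ωB97M-V/def2-TZVP. On the height of this barrier, the blind forecast of 38.0 kcal/mol for the barrier in electronic energy above the reactant at its lowest located minimum at ωB97M-V/def2-TZVP//B3LYP-D3(BJ)/def2-SVP in the gas phase was 9.4 kcal/mol too low.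

What does each level do against the level of the geometries? Set against B3LYP-D3(BJ)/def2-SVP, B3LYP-D3(BJ)/6-31G(d)//B3LYP-D3(BJ)/def2-SVP moves the barrier, counted from the reactant at its lowest located minimum, by 0.7 kcal/mol, which counts as about the same, both in electronic energy in the gas phase. Next, set against B3LYP-D3(BJ)/def2-SVP, M06-2X/def2-TZVP//B3LYP-D3(BJ)/def2-SVP raises the barrier, counted from the reactant at its lowest located minimum, by 6.9 kcal/mol, both in electronic energy in the gas phase.

And what happens when you surround the molecule with a continuum? Going from the gas phase to a conductor-like polarizable continuum model of acetonitrile at B3LYP-D3(BJ)/def2-SVP, in electronic energy, raises the barrier, counted from the reactant at its lowest located minimum, by 1.2 kcal/mol, and going from the gas phase to the SMD (solvation model based on density) continuum model of acetonitrile at B3LYP-D3(BJ)/def2-SVP, in electronic energy, raises the barrier, counted from the reactant at its lowest located minimum, by 2.1 kcal/mol. The second medium comes next: going from the gas phase to a conductor-like polarizable continuum model of toluene at B3LYP-D3(BJ)/def2-SVP, in electronic energy, moves the barrier, counted from the reactant at its lowest located minimum, by 0.7 kcal/mol, which counts as about the same, and going from the gas phase to the SMD (solvation model based on density) continuum model of toluene at B3LYP-D3(BJ)/def2-SVP, in electronic energy, raises the barrier, counted from the reactant at its lowest located minimum, by 1.6 kcal/mol.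

Where does the step lead? The path closes with a 20.4 kcal/mol reaction energy in electronic energy between the minima at the two ends of the path at ωB97M-V/def2-TZVP//B3LYP-D3(BJ)/def2-SVP in the gas phase. It also shows an 18.2 kcal/mol reaction energy in electronic energy between the minima at the two ends of the path at B3LYP-D3(BJ)/def2-SVP in the gas phase. The calculation adds a 22.2 kcal/mol reaction energy in electronic energy between the separate, relaxed molecules of the two sides at ωB97M-V/def2-TZVP//B3LYP-D3(BJ)/def2-SVP in the gas phase. The blind forecast of 10.0 kcal/mol for the reaction energy in electronic energy between the separate, relaxed molecules of the two sides at ωB97M-V/def2-TZVP//B3LYP-D3(BJ)/def2-SVP in the gas phase was 12.2 kcal/mol too low.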